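`c1ccc(Oc2cnc[c:2]([N:1]=[N+:8]=[N-:9])[n:7]2)cc1`

One position varies in these notes: the ring carbon that is bonded to N7 and is not C2. Eleven groups go on it: phenoxy, dimethylcarbamoyl, isopropyl, trimethylsiloxy, isobutyl, acetoxymethyl, tert-butyl, cyclobutyl, isopropoxy, 2-furyl and ethoxycarbonyl.

The phenoxy member is the drawing to keep in mind: `c1ccc(Oc2cnc[c:2]([N:1]=[N+:8]=[N-:9])[n:7]2)cc1>>c1ccc(Oc2cnc[c:2]3[n:1][n:8][n:9][n:7]23)cc1`. The reactant has a six-membered ring with two nitrogens in it, and two ring carbons lie between them on either side. One of those nitrogens is N7, and its neighbour C2 carries the azido chain N1, N8, N9. All eleven members do the same thing as drawn: the free end of the chain, N9, bonds to the ring nitrogen, and N7-N9 forms. That is the one bond drawn as new, and none is drawn as breaking. The product has a five-membered ring with four nitrogens, fused to the six-membered ring. The varied group stays put throughout, on a carbon bonded directly to N7, the atom that takes up the new bond.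

Sorting by the atom that joins the group to the ring gives four sets. Oxygen does it in phenoxy, trimethylsiloxy and isopropoxy. A carbonyl carbon does it in dimethylcarbamoyl and ethoxycarbonyl. A saturated carbon does it in isopropyl, isobutyl, tert-butyl, cyclobutyl and acetoxymethyl, whose methylene carbon carries the ester oxygen. In 2-furyl it is a carbon of a second ring, five-membered, with oxygen in it.

Do these sets sort the barriers? How high is the climb in each?

Convention for everything below: the level is ωB97M-V/def2-TZVP//B3LYP-D3(BJ)/def2-SVP in the gas phase, the energies are given in electronic energy and a barrier is counted from the minimum at the reactant end of the path, unless something else is named. Across the eleven, the calculation finds a range of 4.2 kcal/mol between the lowest and the highest value of the barrier in electronic energy above the minimum at the reactant end of the path at ωB97M-V/def2-TZVP//B3LYP-D3(BJ)/def2-SVP in the gas phase in the series. Starting with the oxygen-linked set, the highest barriers in electronic energy above the minimum at the reactant end of the path at ωB97M-V/def2-TZVP//B3LYP-D3(BJ)/def2-SVP in the gas phase in the series are about the same: 24.1 kcal/mol for the trimethylsiloxy member, 23.3 kcal/mol for the isopropoxy member and 23.2 kcal/mol for the phenoxy member. Carbonyl carbon against saturated carbon: the barrier in electronic energy above the minimum at the reactant end of the path at ωB97M-V/def2-TZVP//B3LYP-D3(BJ)/def2-SVP in the gas phase for the dimethylcarbamoyl member, 21.0 kcal/mol, and that for the isopropyl member, 20.2 kcal/mol, are about the same. The 2-furyl ring carbon against the ester carbonyl: the barrier in electronic energy above the minimum at the reactant end of the path at ωB97M-V/def2-TZVP//B3LYP-D3(BJ)/def2-SVP in the gas phase for the 2-furyl member, 20.8 kcal/mol, and that for the ethoxycarbonyl member, 21.0 kcal/mol, are about the same. Two saturated carbons with different branching, three methyl groups on one and a four-membered ring on the other: the barrier in electronic energy above the minimum at the reactant end of the path at ωB97M-V/def2-TZVP//B3LYP-D3(BJ)/def2-SVP in the gas phase for the tert-butyl member, 19.9 kcal/mol, and that for the cyclobutyl member, 20.2 kcal/mol, are about the same. Then the two groups with a methylene on the ring: the barrier in electronic energy above the minimum at the reactant end of the path at ωB97M-V/def2-TZVP//B3LYP-D3(BJ)/def2-SVP in the gas phase for the isobutyl member, 20.1 kcal/mol, and that for the acetoxymethyl member, 20.6 kcal/mol, are about the same.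

For the next question, the charges are IAO charges and the bond orders are of Wiberg's kind, in the IAO basis, at B3LYP-D3(BJ)/def2-SVP. How far has N7-N9 come at the transition state in each set? Back in the oxygen-linked set, N7-N9 has made 45% of its change in bond order at the transition state of the phenoxy member, and the transition state of the phenoxy member is central. Its silicon-bearing relative: N7-N9 has made 43% of its change in bond order at the transition state of the trimethylsiloxy member, and the transition state of the trimethylsiloxy member is central. On the saturated side, N7-N9 has made 37% of its change in bond order at the transition state of the isobutyl member, and the transition state of the isobutyl member is early. For a carbonyl-linked case, N7-N9 has made 39% of its change in bond order at the transition state of the ethoxycarbonyl member, and the transition state of the ethoxycarbonyl member is early.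

Now the distance of the forming bond itself, set by set. The oxygen-linked groups come with N7-N9 at 1.86 Å at the transition state of the phenoxy member, N7-N9 at 1.89 Å at the transition state of the trimethylsiloxy member and N7-N9 at 1.88 Å at the transition state of the isopropoxy member. The carbonyl-linked pair has N7-N9 at 1.93 Å at the transition state of the ethoxycarbonyl member and N7-N9 at 1.94 Å at the transition state of the dimethylcarbamoyl member. Three of the saturated carbons come with N7-N9 at 1.96 Å at the transition state of the isopropyl member, N7-N9 at 1.96 Å at the transition state of the tert-butyl member and N7-N9 at 1.96 Å at the transition state of the cyclobutyl member. The two groups with a methylene on the ring have N7-N9 at 1.97 Å at the transition state of the isobutyl member and N7-N9 at 1.94 Å at the transition state of the acetoxymethyl member. The 2-furyl ring carbon comes with N7-N9 at 1.95 Å at the transition state of the 2-furyl member.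

Does the N7-N9 distance at the transition state go along with the barrier here?

Among the eleven members, in every pair that differs in both, the lower barrier in electronic energy above the minimum at the reactant end of the path at ωB97M-V/def2-TZVP//B3LYP-D3(BJ)/def2-SVP in the gas phase goes with the longer N7-N9 distance at the transition state; in two further pairs the barrier differs though that distance does not.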